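`O=[C:3]=[CH:7]Cl.COC(=O)OC[CH:1]=[O:9]>>COC(=O)OC[C@H:1]1[C@@H:7](Cl)[C:3](=O)[O:9]1`

`O=[C:3]=[CH:7]F.COC(=O)OC[CH:1]=[O:9]>>COC(=O)OC[C@@H:1]1[C@H:7](F)[C:3](=O)[O:9]1`

Taken from left to right as drawn, the one reaction is a [2+2] cycloaddition of a ketene with a carbonyl compound to a beta-lactone and so is the other.

Same in both: the aldehyde with the methyl carbonate on its far end, where C1 is the carbonyl carbon and O9 the carbonyl oxygen. It stands on the left-hand side of the chloro member and of the fluoro member, next to a ketene. In that ketene, C3 is the central carbon, double-bonded to its own oxygen and to C7, and C7 carries one hydrogen and a halogen.

The right-hand side of each member is one molecule, built on a four-membered ring. Going round that ring, the atoms are C1, C7, C3 and O9. Note for later: the new bonds are C7-C1 and C3-O9. C7-C3 drops to a single bond, and C1-O9 drops to a single bond. No bond breaks outright.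

The one group that changes is the halogen on C7: chlorine in the chloro member, fluorine in the fluoro member. On the left-hand side it sits directly on C7, an atom whose bonds change, and next to C3. On the right-hand side it sits on that same atom, now a ring carbon, next to both C1 and C3.

The same structures, optimised at B3LYP-D3(BJ)/def2-SVP, are used for both kinds of energy, and the harmonic frequencies come from that level; only the kind of energy changes; level and medium stay B3LYP-D3(BJ)/def2-SVP and the gas phase; for both members the reaction energy is taken between the separate, relaxed molecules of the two sides, right-hand side less left-hand side; lower means more negative or less positive, and a lower member is named only where the two differ by more than 1.0 kcal/mol; zero-point correction means adding, for each molecule, the energy that its harmonic vibrations keep at absolute zero.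

For the reaction energy in electronic energy the calculation returns -38.0 kcal/mol for the chloro member and -44.8 kcal/mol for the fluoro member, so that the fluoro member lies 6.8 kcal/mol lower.

In the zero-point-corrected energy the reaction energy of the chloro member is -33.2 kcal/mol and that of the fluoro member -39.8 kcal/mol, so that the fluoro member lies 6.6 kcal/mol lower.

The difference, the fluoro member's reaction energy less the chloro member's, is itself a reaction energy: that of a formal exchange, the fluoro member's reaction run forwards and the chloro member's run backwards.

On going from electronic energy to the zero-point-corrected energy the reaction energy of the chloro member shifts by +4.8 kcal/mol, the one of the fluoro member by +5.0 kcal/mol; the difference reads -6.8 kcal/mol in electronic energy and -6.6 kcal/mol in the zero-point-corrected energy and so changes by 0.2 kcal/mol.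

The count for this class covers 461 pairs built from 357 reactions: this change of the kind of energy shifts a reaction energy by 4.8 kcal/mol and the difference within a pair by 0.2 kcal/mol, median sizes; in eight pairs out of ten the difference changes by at most 0.4 kcal/mol; 393 pairs can be ranked in electronic energy, and in the zero-point-corrected energy the ranking is unchanged in 388, reversed in none and lost, as too close, in 5; this pair was itself counted.

Looking ahead to the next pair of this class, estimate the difference in the zero-point-corrected energy by the one in electronic energy; eight times out of ten the two lie within 0.4 kcal/mol; the lower member stays the lower in 388 of 393 pairs that can be ranked; for a single reaction energy the median shift is 4.8 kcal/mol, two times the difference's 0.2 kcal/mol or more; the accuracy of the harmonic treatment is not what these counts test.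

Carried over unchanged, this pair's difference would be off by 0.2 kcal/mol, within the 0.4 kcal/mol allowed; the fluoro member stays the lower member, in electronic energy and in the zero-point-corrected energy.

How often such an estimate holds was counted on some computed cases of the class; for further cases it may hold less often.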